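The azide `N#CC[N:6]=[N+:5]=[N-:8]` has a chain of three nitrogen atoms. N6 carries the cyanomethyl group, a methylene linked to a cyano group, while N5 in the middle and N8 at the end carry no substituent. The drawing puts a positive formal charge on N5 and a negative formal charge on N8. The alkene `C/[CH:9]=[CH:7]/C1CCC1` has a trans double bond between C9 and C7. C9 bears a methyl group, C7 bears a cyclobutyl group with its four-membered ring, and each of the two carbons keeps one hydrogen. Both ends of the azide differ and both ends of the alkene differ, so two orientations are open. The question that the structures raise is which azide end goes to which alkene carbon.

Path 1, drawn as `N#CC[N:6]=[N+:5]=[N-:8].C/[CH:9]=[CH:7]/C1CCC1>>C[C@H:9]1[N:6](CC#N)[N:5]=[N:8][C@@H:7]1C1CCC1`, pairs N6 with C9 and N8 with C7: N6-C9 and N8-C7 form. Path 2, drawn as `N#CC[N:6]=[N+:5]=[N-:8].C/[CH:9]=[CH:7]/C1CCC1>>C[C@@H:9]1[N:8]=[N:5][N:6](CC#N)[C@H:7]1C1CCC1`, makes the opposite pairing: N6-C7 and N8-C9 form. The products are `C[C@@H:9]1[C@@H:7](C2CCC2)[N:8]=[N:5][N:6]1CC#N` and `C[C@@H:9]1[N:8]=[N:5][N:6](CC#N)[C@H:7]1C1CCC1`. Each has a five-membered ring of three nitrogen atoms and two carbon atoms. On either path C9-C7 drops to a single bond, and N6-N5 drops to a single bond in the same step. In the product of path 1, the nitrogen with the cyanomethyl group is bonded to the carbon with the methyl group. In the product of path 2, the same nitrogen is bonded to the carbon with the cyclobutyl group.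

The forecaster reasoned that the cyanomethyl arm on N6 would sit near the substituent on its partner carbon. It reasoned that bringing N6 to C9 would keep the arm away from the cyclobutyl ring. Bringing N6 to C7 should force the arm and the ring into proximity across the forming bond. The forecaster judged that this contact would outweigh any electronic preference of the azide ends. The forecaster expected that path 1 would have the lower barrier.

Energies are given in electronic energy at ωB97M-V/def2-TZVP//B3LYP-D3(BJ)/def2-SVP in the gas phase and a barrier is counted from the separated molecules, unless something else is named. The blind forecast that path 1 would have the lower barrier does not hold: the barrier in electronic energy above the separated molecules at ωB97M-V/def2-TZVP//B3LYP-D3(BJ)/def2-SVP in the gas phase on path 1, 18.4 kcal/mol, and that on path 2, 17.7 kcal/mol, are about the same.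

The two transition states can now be taken one at a time. On each path the reacting atoms form a ring of five atoms at the transition state. Bond orders are Wiberg bond orders in the IAO basis and charges are IAO charges, at B3LYP-D3(BJ)/def2-SVP. Path 1 reaches its saddle point with two partial bonds: N6-C9 has covered 30% of the way to its product bond order at the transition state of path 1, and N8-C7 has covered 36% of the way to its product bond order. Path 2 comes to its saddle point with the other pairing: N6-C7 has covered 29% of the way to its product bond order at the transition state of path 2, and N8-C9 has covered 38% of the way to its product bond order. The transition state is early in both paths.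

For the gap between the two saddle points, the barrier in electronic energy above the separated molecules at ωB97M-V/def2-TZVP//B3LYP-D3(BJ)/def2-SVP in the gas phase of path 2 and that of path 1 lie 0.7 kcal/mol apart, which counts as about the same. Path 2 and path 1 lie too close to name a winner.

The carbons that receive the azide ends carry charges of their own. Path 1 places a charge of -0.07 e on C9 at the transition state of path 1 and a charge of -0.14 e on C7. Path 2 places a charge of -0.07 e on C7 at the transition state of path 2 and a charge of -0.12 e on C9. On the azide side, the two paths are about the same in the charge on N6 and the charge on N8, all at the transition state.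

Turning to the products, the reaction energy in electronic energy between the separate, relaxed molecules of the two sides at ωB97M-V/def2-TZVP//B3LYP-D3(BJ)/def2-SVP in the gas phase on path 1, -36.7 kcal/mol, and that on path 2, -36.9 kcal/mol, are about the same. The final comparison returns to the barriers: the barrier in electronic energy above the separated molecules at B3LYP-D3(BJ)/def2-SVP in the gas phase on path 1, 11.8 kcal/mol, and that on path 2, 10.9 kcal/mol, are about the same.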